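`CC[C@]1(C=O)C[C@H:2]2[CH:7]=[CH:5][C@@H:3]1[C:8](=O)[O:9]2`

Let us start with the drawing and stay with it for a moment. C3 carries the lactone carbonyl carbon C8 and is bonded to the quaternary ring carbon, the one with the ethyl and formyl groups. C2 carries the ring oxygen O9 and is bonded to the ring methylene. C5 and C7 are the alkene carbons linking C3 to C2, and C8 and O9 form the second link between those same two atoms.

The step as drawn is `CC[C@]1(C=O)C[C@H:2]2[CH:7]=[CH:5][C@@H:3]1[C:8](=O)[O:9]2>>O=[C:8]=[O:9].CC[C@]1(C=O)C[CH:2]=[CH:7][CH:5]=[CH:3]1`.

As drawn, from left to right, this step is a retro-Diels-Alder loss of carbon dioxide from the bicyclic adduct of a 2-pyrone and an alkene.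

Reading across the arrow, C3-C8 breaks and C2-O9 breaks, which frees C8 and O9 with their carbonyl oxygen as carbon dioxide. In that small molecule O9-C8 rises to a double bond. In the ring left behind, C3-C5 rises to a double bond, C7-C2 rises to a double bond, and C5-C7 drops to a single bond. That remaining ring has six members and still holds the ethyl and formyl groups on its quaternary carbon.

How high is the saddle point between these two sides? What does the whole step cost or return once the products are apart? And how far do those numbers differ from one level to the next?

The saddle point and the minima on both sides were optimised at B3LYP-D3(BJ)/def2-SVP, and every other level we use is a single point on those structures. Throughout, energies are given in electronic energy at B3LYP-D3(BJ)/def2-SVP in the gas phase and a barrier is counted from the reactant at its lowest located minimum, unless something else is named.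

For the geometry's own level, the calculation gives a barrier of 30.4 kcal/mol at B3LYP-D3(BJ)/def2-SVP in the gas phase, in electronic energy, above the reactant at its lowest located minimum. Across the whole step we have a reaction energy of -2.8 kcal/mol at B3LYP-D3(BJ)/def2-SVP in the gas phase, in electronic energy, between the separate, relaxed molecules of the two sides.

Now we keep those structures and turn to M06-2X/6-31G(d). The saddle point now stands at a barrier of 39.6 kcal/mol at M06-2X/6-31G(d)//B3LYP-D3(BJ)/def2-SVP in the gas phase, in electronic energy, above the reactant at its lowest located minimum. For the whole step this level has a reaction energy of 3.6 kcal/mol at M06-2X/6-31G(d)//B3LYP-D3(BJ)/def2-SVP in the gas phase, in electronic energy, between the separate, relaxed molecules of the two sides. Going from B3LYP-D3(BJ)/def2-SVP to M06-2X/6-31G(d)//B3LYP-D3(BJ)/def2-SVP, in electronic energy in the gas phase, raises the barrier, counted from the reactant at its lowest located minimum, by 9.2 kcal/mol.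

Next on the board is PBE0-D3(BJ)/def2-SVP, again on the same structures. Here the saddle point stands at a barrier of 35.7 kcal/mol at PBE0-D3(BJ)/def2-SVP//B3LYP-D3(BJ)/def2-SVP in the gas phase, in electronic energy, above the reactant at its lowest located minimum. The whole step comes out with a reaction energy of 4.5 kcal/mol at PBE0-D3(BJ)/def2-SVP//B3LYP-D3(BJ)/def2-SVP in the gas phase, in electronic energy, between the separate, relaxed molecules of the two sides. Going from B3LYP-D3(BJ)/def2-SVP to PBE0-D3(BJ)/def2-SVP//B3LYP-D3(BJ)/def2-SVP, in electronic energy in the gas phase, raises the barrier, counted from the reactant at its lowest located minimum, by 5.3 kcal/mol. Outside that comparison, ωB97M-V/def2-TZVP, which benchmarks usually find more accurate, gives this step a barrier of 37.3 kcal/mol and a reaction energy of -1.4 kcal/mol on the same geometries. In electronic energy the step then lies too near zero to be called uphill or downhill.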